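What sits on the reacting atoms? The reaction as drawn is `CN(C)/[CH:1]=[CH:2]/COC/[CH:5]=[CH:9]/[CH:6]=[CH2:7]>>CN(C)[C@@H:1]1[CH2:7][CH:6]=[CH:9][C@@H:5]2COC[C@H:2]21`. C1 carries the dimethylamino group through its nitrogen and is joined by a double bond to C2. C2 carries a methylene group that is bonded to the ether oxygen. From that oxygen a second methylene group runs to C5. C5 opens a chain of four carbons, C5, C9, C6 and C7, with a double bond at each end of the chain. C7 is a terminal methylene carbon and bears no substituent.

Which atoms meet? The chain from C5 to C7 is a diene, and its two end carbons are C5 and C7. The double bond between C1 and C2 stands at the far end of the ether link. In the product C7 is bonded to C1 and C5 is bonded to C2. So C7-C1 forms and C5-C2 forms in the same step, one at each end of the diene.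

What becomes of the double bonds? The reactant holds three carbon-carbon double bonds and the product holds one. That one lies between C6 and C9, where the reactant has the single bond that joins the two double bonds of the diene.

What rings result? The open chain becomes two rings. The product as drawn holds a six-membered carbon ring fused to a five-membered ring that contains the ether oxygen. C2 and C5 are the two fusion carbons, and C1, with the dimethylamino group, stands next to C2. C1, C2 and C5 each bear one hydrogen and are the three stereocentres drawn in the product.

What lies between the two ends of the path? The path runs through a single transition state of trans shape. How high is it?

No structure was relaxed in a solvent: each number there rests on single points at the gas-phase geometries and is set against the gas phase; energies are electronic, at B3LYP-D3(BJ)/def2-SVP, the barrier counted from the minimum at the reactant end of the path; 0.5 kcal/mol or less counts as about the same. The calculation gives this step a barrier of 22.0 kcal/mol in the gas phase.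

The conductor-like model lowers the barrier by 1.1 kcal/mol in acetonitrile and lowers it by 0.5 kcal/mol in toluene: the second counts as about the same as in the gas phase. SMD lowers the barrier by 1.5 kcal/mol in acetonitrile and lowers it by 0.3 kcal/mol in toluene: the second counts as about the same as in the gas phase. Which of the two continuum models is used, the conductor-like one or SMD, moves the barrier by no more than 0.5 kcal/mol for either solvent.

Charges are IAO charges. The labelled atoms are the carbons C1, C2, C5, C6, C7 and C9: C7-C1 forms, C5-C2 forms, C6-C9 rises to a double bond, C7-C6 drops to a single bond, C9-C5 drops to a single bond and C1-C2 drops to a single bond. At the transition state the labelled atoms bear about as much charge, signs aside, as at the reactant end of the path. In every 100 steps computed alike whose labelled atoms bear about as much charge, signs aside, at the transition state, acetonitrile in the conductor-like model lowers the barrier in 51, raises it in 16 and leaves it about the same in 33: this step belongs to the 51 with the lower barrier; in SMD acetonitrile lowers this step's barrier.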